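`C[N+:4](=[CH2:6])[N-:9]C(=O)C(F)(F)F.C/[CH:8]=[CH:2]/CO>>C[N:4]1[CH2:6][C@@H:2](CO)[C@H:8](C)[N:9]1C(=O)C(F)(F)F`

`C[N+:4](=[CH2:6])[N-:9]C(=O)C(F)(F)F.CO/[CH:2]=[CH:8]/C>>CO[C@H:2]1[CH2:6][N:4](C)[N:9](C(=O)C(F)(F)F)[C@@H:8]1C`

The two reactions shown share their class: either one, taken from left to right as drawn, is a 1,3-dipolar cycloaddition of an azomethine imine to an alkene.

The hydroxymethyl member carries a hydroxymethyl group on C2 where the methoxy member carries a methoxy group, and that is the single change between the two reactions. On the left-hand side of each reaction stand two molecules. One is the same azomethine imine in both: the methylene carbon C6 is double-bonded to N4, which bears a methyl group and a positive formal charge; N4 is bonded to N9, which bears a negative formal charge and a carbonyl group carrying a trifluoromethyl group. The other is an alkene with a double bond between C2 and C8, where C8 bears a methyl group and C2 the varied group. The right-hand side of each reaction is one molecule without formal charges, built on a five-membered ring of N4, C6, C2, C8 and N9. It has two bonds that the left-hand side lacks: C6-C2 forms and N9-C8 forms. Of the bonds on the left-hand side, none is gone; C6-N4 drops to a single bond and C2-C8 drops to a single bond. The changed group stands on C2 on both sides, directly on an atom whose bonds change: an alkene carbon on the left, a ring carbon bonded to C6 and C8 on the right. In the methoxy member the oxygen of the group is bonded to C2 itself; in the hydroxymethyl member a methylene carbon is bonded to C2, and the oxygen lies one atom beyond it.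

Which member has the lower, that is the more negative, reaction energy is said only for differences above 1.0 kcal/mol; the four numbers rest on the structures optimised at B3LYP-D3(BJ)/def2-SVP, on which the harmonic frequencies are computed at the same level; what is compared throughout is the reaction energy at B3LYP-D3(BJ)/def2-SVP in the gas phase; right-hand side less left-hand side, taken between the separate, relaxed molecules of the two sides: that is either member's reaction energy; the conditions behind a free energy are an ideal gas at 1 atm for each molecule, and 298.15 K; two molecules end as one in both reactions: translation and rotation are given up for vibration, a loss of entropy that the free energy counts and the electronic energy does not.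

Taken in electronic energy, the reaction energy is -46.8 kcal/mol in the hydroxymethyl member's case and -41.8 kcal/mol in the methoxy member's; the difference comes to 5.0 kcal/mol, and the lower value belongs to the hydroxymethyl member.

For the reaction energy in free energy the calculation returns -27.2 kcal/mol for the hydroxymethyl member and -23.3 kcal/mol for the methoxy member; the two differ by 3.9 kcal/mol, with the hydroxymethyl member the lower.

Subtracting the hydroxymethyl member's reaction energy from the methoxy member's gives the energy of a formal exchange: the methoxy member's reaction forwards, the hydroxymethyl member's backwards.

The hydroxymethyl member's reaction energy shifts by +19.6 kcal/mol between electronic energy and free energy; the methoxy member's shifts by +18.5 kcal/mol; that takes the difference from +5.0 kcal/mol to +3.9 kcal/mol: a change of 1.1 kcal/mol.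

In this class, where 288 pairs of 303 reactions are counted, 0.5 kcal/mol is the median size of a difference's change, 18.9 kcal/mol that of a reaction energy's shift; in eight pairs out of ten the change is 0.9 kcal/mol or less; for the 200 pairs that can be ranked in electronic energy, the ranking in free energy is the same in 175, reversed in none and too close to call in 25; the pairs counted for the class include this pair.

On a further pair from this class, take the difference in free energy to be its value in electronic energy: within 0.9 kcal/mol of that value eight times out of ten; of the 200 ranked pairs the ranking survives in 175; a difference changes by 0.5 kcal/mol in the median, a reaction energy on its own shifts by 18.9 kcal/mol: at least twice as much; the accuracy of the harmonic treatment is not what these counts test.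

Carried over unchanged, this pair's difference would be off by 1.1 kcal/mol, outside the 0.9 kcal/mol allowed; and the hydroxymethyl member keeps the lower reaction energy from electronic energy to free energy.

How often such an estimate holds was counted on some computed cases of the class; for further cases it may hold less often.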